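`C[S@:3](=[O:7])[C:6]1(C2CCCC2)CC[CH2:2]1`

Two groups sit on C6 of the cyclobutane ring in `C[S@:3](=[O:7])[C:6]1(C2CCCC2)CC[CH2:2]1>>C[S:3][OH:7].C1CCC([C:6]2=[CH:2]CC2)C1`: a cyclopentyl group and a sulfinyl group, whose sulfur S3 also carries a methyl group and the double-bonded oxygen O7. As drawn, from left to right, this step is a sulfoxide syn elimination. S3 is drawn with a defined configuration. C6 bears no hydrogen of its own. Its ring neighbour C2 is a methylene carbon, and H2 is one of the two hydrogens on C2. The other ring neighbour of C6 is also a methylene carbon, joined through a further methylene carbon back to C2. H2-O7 forms, and H2-C2 and C6-S3 break in the same step. The sulfur departs from the ring in `C[S:3][OH:7]`, where S3 bears the methyl group and O7, and O7 is singly bonded to S3 and bears the former H2. The new feature of `[CH:2]1=[C:6](C2CCCC2)CC1` lies in the ring: C2-C6 rises to a double bond, giving a cyclobutene with the cyclopentyl group on C6 and one hydrogen on C2. The geometries come from B3LYP-D3(BJ)/def2-SVP; the barriers, electronic energies in the gas phase, count from the reactant at its lowest located minimum. From B3LYP-D3(BJ)/def2-SVP to ωB97M-V/def2-TZVP this step's barrier goes from 26.3 kcal/mol to 38.6 kcal/mol: by +12.3 kcal/mol. The median move among 121 steps of its class computed alike is +12.1 kcal/mol; eight of ten of those steps lie between +10.0 kcal/mol and +14.5 kcal/mol: this step lies inside that span. For a next step computed alike, put the ωB97M-V/def2-TZVP barrier at the B3LYP-D3(BJ)/def2-SVP barrier plus the class's median, allowance 2.4 kcal/mol: the sum lay that near in eight of ten or more of the steps counted. Left as they are, this step's two barriers are 12.3 kcal/mol apart; the sum with the median is 38.4 kcal/mol, 0.2 kcal/mol the distance left: within the allowance. The 121 steps counted include this step.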